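I start with what the forecaster could see: two drawn molecules, the atom labels, the bonds that change, and the endo path that was asked about. It saw no energy, no length, no bond order. I keep that line sharp.

The structures come next. Partner A is `Cl[C:1]1=[CH:7][CH:8]=[CH:5]C1`, which bears C1, C5, C7 and C8, and partner B is `O=C1C=CC(=O)[C:2](Cl)=[CH:3]1`, which bears C2 and C3. Partner A is a five-membered ring with a chlorine on C1. Partner B is a six-membered ring with two carbonyl groups and a chlorine on C2, while C3 bears a hydrogen. Two bonds form, C1-C2 and C5-C3. The reacting atoms make a ring of six atoms at the transition state.

Now the forecaster's reasoning, briefly. The forecaster judged the quinone strongly electron-poor and the diene electron-rich beside it, so it expected the climb to be small. The forecaster reasoned that both chlorines sit on the same forming bond, C1-C2, and that the two substituted carbons should repel each other. That should push the barrier up somewhat, in the forecaster's view. The forecaster argued that the chlorine on the quinone would leave C3 as the more electrophilic end, and that the chlorine on the diene would push density toward C5. It therefore expected C5-C3 to be the short forming bond and C1-C2 the long one. The forecaster thought that an exothermic reaction between well-matched partners should have an early transition state, with both forming bonds still long.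

Now I turn to the calculation. Geometry is my starting question. How long is the bond between the two chlorine-bearing carbons at the saddle point? The optimised structure has C1-C2 measuring 2.46 Å at the transition state. On that distance, the forecast of 2.50 Å for C1-C2 came out 0.04 Å too long, which counts as a hit. I move to the other forming bond. There I find C5-C3 measuring 1.98 Å. The forecast of 2.15 Å for C5-C3 came out 0.17 Å too long. For scale I note the end of the path, with C1-C2 measuring 1.57 Å at the product end of the path and C5-C3 measuring 1.56 Å.

How far along are the bonds? I need a convention for that: by bond order is meant the Wiberg bond order in the IAO basis, by charge the IAO charge, at B3LYP-D3(BJ)/def2-SVP. With it in hand, C1-C2 stands at 25% of its change in bond order at the transition state, and C5-C3 stands at 53% of its change in bond order. I also note that on average the two forming bonds stand at 39% of their change in bond order. Where the saddle point lies on the path: the blind forecast that the transition state would be early holds: the transition state is early.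

Electrons next. In the calculation partner A has given up 0.23 e of charge at the transition state. The orbitals say which pairing counts, because the gap from the HOMO of partner B to the LUMO of partner A at B3LYP-D3(BJ)/def2-SVP, 6.8 eV, is larger than the gap from the HOMO of partner A to the LUMO of partner B at B3LYP-D3(BJ)/def2-SVP, 2.1 eV.

What does it take to bend the two molecules into shape? Here energies begin, and I fix the convention: barriers are counted from the separated molecules; unless something else is named they are given in electronic energy, in the gas phase, at ωB97M-V/def2-TZVP//B3LYP-D3(BJ)/def2-SVP. For the bending, the electronic distortion energy of partner B at B3LYP-D3(BJ)/def2-SVP in the gas phase, 12.7 kcal/mol, is smaller than that of partner A, 19.8 kcal/mol. Against that cost stands an electronic interaction energy of -28.3 kcal/mol between the two distorted partners at the transition state at B3LYP-D3(BJ)/def2-SVP in the gas phase.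

The far side of the path comes with a reaction energy of -26.5 kcal/mol in electronic energy between the separate, relaxed molecules of the two sides at ωB97M-V/def2-TZVP//B3LYP-D3(BJ)/def2-SVP in the gas phase.

The height is the remaining question. I commit to one number, and the saddle point stands at a barrier in electronic energy above the separated molecules at ωB97M-V/def2-TZVP//B3LYP-D3(BJ)/def2-SVP in the gas phase that comes to 10.6 kcal/mol. As to that height, the blind forecast of 13.0 kcal/mol for the barrier in electronic energy above the separated molecules at ωB97M-V/def2-TZVP//B3LYP-D3(BJ)/def2-SVP in the gas phase came out 2.4 kcal/mol too high.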